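How does the thioglycolate thiolate add to this substrate, and how large is the barrier?

Begin with the groups around the reacting atoms in `C(Cc1n(c(/[CH:1]=[CH:2]/[C:6](c2cccs2)=O)c(Cl)n1)C)CC.COC(C[S-:4])=O>>C(Cc1nc(c(n1C)[C@H:1]([S:4]CC(=O)OC)/[CH:2]=[C:6](\c1cccs1)[O-])Cl)CC`. S4 carries the negative charge and is bonded to a methylene carbon, which bears the methyl ester group. On the substrate, C1 and C2 are joined by a double bond, and each of them bears one hydrogen. C1 is bonded to an imidazole ring, at a ring carbon that sits between a ring nitrogen bearing a methyl group and a ring carbon bearing chlorine. A butyl chain stands elsewhere on that ring. C2 is bonded to C6, the carbonyl carbon, and C6 also bears a thiophene ring.

Now compare the two sides as drawn. C1-S4 forms as the new bond. C1-C2 becomes single, as does the bond from C6 to its oxygen, and C2-C6 turns into a double bond. In the product, the negative charge sits on the oxygen on C6. As drawn, the step is a conjugate addition of a thiolate to an unsaturated carbonyl compound.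

Several questions are open. How close are S4 and C1 at the saddle? How far have the bonds around C2 changed there? Does charge move from one partner to the other? What is the barrier? The structures and energies were obtained with the neural network potential OrbMol v2. The potential mimics ωB97M-V/def2-TZVPD. A small network taught on similar steps at the potential's target DFT level corrected geometries and energies alike.

Take the distance. The calculation finds C1-S4 measuring 2.34 Å at the saddle point, beside C1-S4 at 1.91 Å at the path's product end.

For the bonds, one convention is needed: Wiberg bond orders and charges are those of GFN2-xTB. The optimised structure shows C1-S4 with a bond order of 0.41 at the transition state, C1-C2 with a bond order of 1.43 and C2-C6 with a bond order of 1.24.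

And the charge? The thioglycolate thiolate has given up electron density at the transition state, and the substrate has taken up electron density at the saddle point.

That leaves the energies. Throughout, the scale is gas-phase electronic energy, from the complex of both partners.

The computation finds a 3.4 kcal/mol barrier. Where does the step finish? The step has a -4.5 kcal/mol reaction energy from start to end of the path. A single arrangement and conformer of the partners was followed, and a lower one is not ruled out. The saddle point lies below the separated partners.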